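What could the forecaster see? It had the structures and the list of bonds that change, and it knew the level and the medium. It had no number of the calculation: no energy, no length, no charge. The reaction as drawn is `CC[C@:4]1(C=O)[CH2:3][C:5](=O)[O:1]1>>CC[C:4](C=O)=[O:1].O=[C:5]=[CH2:3]`. As drawn, from left to right, this step is a [2+2] cycloreversion of a beta-lactone to a ketene and a carbonyl compound.

Anyone can read the same drawing. The ring has four atoms: O1, C5, C3 and C4. C5 carries the carbonyl oxygen, C3 is a methylene, and C4 bears the ethyl group and the formyl group. C3-C4 breaks and O1-C5 breaks, which leaves two halves. These are the ketene `[CH2:3]=[C:5]=O` and the carbonyl compound `CC[C:4](=[O:1])C=O`. C3-C5 rises to a double bond on the ketene side, and C4-O1 rises to a double bond on the other.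

From these structures the forecaster reasoned toward the energy. It expected the opening of a four-membered ring to help the fragmentation. It argued that making a ketene and a dicarbonyl compound should still be costly. The forecaster concluded that the step should be clearly endothermic, and it expected the transition state to be late. The forecaster inferred a figure for the barrier from the ring, the substituted tertiary carbon and the absence of a strong nucleophilic push. It guessed a length for each breaking bond at the transition state. It reasoned that C3-C4 should grow much longer, since the formyl and alkyl groups on C4 could carry the developing character there. The forecaster expected O1-C5 to stretch only moderately, since its breaking would need the lone pairs on O1 to turn toward the new pi bond.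

What has to be known before any height means something is whether a single saddle point links the ring to the two fragments. The optimised structure has a single imaginary frequency of 504i cm-1, and along the path the bonds change in one stage.

Then comes the cost. Unless something else is named, an energy here is an electronic energy at ωB97M-V/def2-TZVP on geometries from B3LYP-D3(BJ)/def2-SVP in the gas phase, and a barrier is counted from the minimum at the reactant end of the path. How much does the whole change demand? The calculation gives a reaction energy of 27.9 kcal/mol in electronic energy between the minima at the two ends of the path at ωB97M-V/def2-TZVP//B3LYP-D3(BJ)/def2-SVP in the gas phase. And how high is the pass? The climb itself comes out as a barrier of 57.2 kcal/mol in electronic energy above the minimum at the reactant end of the path at ωB97M-V/def2-TZVP//B3LYP-D3(BJ)/def2-SVP in the gas phase. The blind forecast of 46.0 kcal/mol for the barrier in electronic energy above the minimum at the reactant end of the path at ωB97M-V/def2-TZVP//B3LYP-D3(BJ)/def2-SVP in the gas phase was 11.2 kcal/mol too low.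

Now the geometry, bond by bond. What length does the carbon-carbon link of the ring reach? The optimised geometries have C3-C4 at 1.55 Å at the reactant end of the path and C3-C4 at 2.32 Å at the transition state. The forecast of 2.25 Å for C3-C4 was 0.07 Å too short, which counts as a hit. The link between the ring oxygen and the carbonyl carbon raises the same question. Here the path shows O1-C5 at 1.37 Å at the reactant end of the path and O1-C5 at 1.77 Å at the transition state. The forecast of 1.85 Å for O1-C5 was 0.08 Å too long, which counts as a hit.

A length needs a second measure beside it. The charges are IAO charges and the bond orders are of Wiberg's kind, in the IAO basis, at B3LYP-D3(BJ)/def2-SVP. What happens on the atoms themselves? The carbon with the ethyl group shows C4 with a charge of 0.18 e at the reactant end of the path and C4 with a charge of 0.32 e at the transition state. For the methylene carbon the calculation has C3 with a charge of -0.33 e at the reactant end of the path and C3 with a charge of -0.44 e at the transition state. The ring oxygen comes with O1 with a charge of -0.37 e at the reactant end of the path and O1 with a charge of -0.42 e at the transition state, and the carbonyl carbon with C5 with a charge of 0.53 e at the reactant end of the path and C5 with a charge of 0.47 e at the transition state.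

What remains of the bonds? The two that break show a bond order of 0.31 for C3-C4 and a bond order of 0.44 for O1-C5. The two that end as double bonds show a bond order of 1.37 for C3-C5 and a bond order of 1.35 for C4-O1. The imaginary mode gives its own account of the breaking pair. Of the stretching of the two breaking bonds in the imaginary mode, C3-C4 makes up 26%, and of the stretching of the two breaking bonds in the imaginary mode, O1-C5 makes up 74%.

Where, then, does this point lie on the path? C3-C4 stands at 68% of its change in bond order at the transition state, and O1-C5 stands at 57% of its change in bond order. On average the two breaking bonds stand at 63% of their change in bond order. The blind forecast that the transition state would be late holds: the transition state is late.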